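The forecaster could see the two structures, `Nc1c[nH:2][c:6]([CH3:8])[cH:9]1` and `NC1=C[NH+:2]([CH3:8])[C-:6]=[CH:9]1`, along with the bonds that change, the method and the medium. It could see no number of the calculation.

What must happen can be read from the drawings. The methyl carbon C8 sits on ring carbon C6, which is the neighbour of ring nitrogen N2. C8-C6 breaks and C8-N2 forms, so the methyl group moves over by one ring position. The three reacting atoms make a ring of three at the transition state. In the product N2 carries a formal positive charge, and C6 next to it carries a formal negative charge.

How hard would the climb be? The forecaster reasoned that the product gives up the stabilised ring of the reactant and separates charge with no medium to help. It reasoned that a methyl group has only a single sigma orbital to hold a bridged arrangement. It also thought that the lone pair on the nitrogen would be tied up in the ring, so that the new bond should gain nothing until the ring had distorted. A very high barrier was expected.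

Where would the saddle point lie? The forecaster reasoned that a step costing so much energy should have a transition state like its product. It therefore expected the breaking bond to be stretched beyond an ordinary single bond, and it expected the forming bond to be already the shorter of the two.

What does the geometry look like? In the reactant the calculation gives C8-C6 at 1.49 Å at the reactant end of the path. The saddle point shows C8-N2 at 1.90 Å and C8-C6 at 2.13 Å at the transition state. When the shift is done the calculation gives C8-N2 at 1.48 Å at the product end of the path.

How far have the bonds changed at that point? A word on the measures: the charges are IAO charges and the bond orders are of Wiberg's kind, in the IAO basis, at B3LYP-D3(BJ)/def2-SVP. By these measures C8-N2 stands at 51% of its change in bond order at the transition state, and C8-C6 stands at 68% of its change in bond order. On the average, the two forming and breaking bonds have made 60% of their change in bond order on average. The calculation also finds that the path has a single stage.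

Where does the charge go? On the carbon that the methyl group leaves, the calculation gives 0.07 e on C6 at the reactant end of the path and then -0.25 e on C6 at the transition state.

How high is the barrier? As for the convention, what follows is electronic energy at ωB97M-V/def2-TZVP on geometries from B3LYP-D3(BJ)/def2-SVP in the gas phase wherever nothing else is named, with each barrier counted from the minimum at the reactant end of the path. According to the calculation, the same saddle point gives a barrier in electronic energy above the minimum at the reactant end of the path in the gas phase of 107.9 kcal/mol at B3LYP-D3(BJ)/def2-SVP, 107.5 kcal/mol at M06-2X/def2-TZVP and 106.7 kcal/mol at ωB97M-V/def2-TZVP. For the whole step the calculation gives a reaction energy of 73.3 kcal/mol in electronic energy between the minima at the two ends of the path at ωB97M-V/def2-TZVP//B3LYP-D3(BJ)/def2-SVP in the gas phase.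

Now the guesses, one at a time. On the forming bond, the blind forecast of 1.80 Å for C8-N2 at the transition state came out 0.10 Å too short, which counts as a hit. On the breaking bond, the forecast of 2.05 Å for C8-C6 came out 0.08 Å too short, which counts as a hit. On the place of the saddle point, the blind forecast that the transition state would be late does not hold: the saddle point is central. On the energy, the blind forecast of 68.0 kcal/mol for the barrier in electronic energy above the minimum at the reactant end of the path at ωB97M-V/def2-TZVP//B3LYP-D3(BJ)/def2-SVP in the gas phase came out 38.7 kcal/mol too low.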